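Which groups sit on the reacting atoms of `F[B-:6](F)([CH2:8][CH:1]=[CH2:4])[N+:9](Cc1ccc(Cl)cc1)=[CH2:5]>>F[B:6](F)[N:9](Cc1ccc(Cl)cc1)[CH2:5][CH2:4][CH:1]=[CH2:8]`? On the left, B6 carries two fluorine atoms and an allyl group, attached through its methylene carbon C8, with a double bond between C1 and the methylene end C4. N9 carries a para-chlorobenzyl group and stands in a double bond to C5, a second methylene end.

As drawn, from left to right, this step is a transfer of the allyl group from boron to the imine carbon within the adduct of an allylborane with an imine, over a ring of six, giving an aminoborane.

What is each molecule? Each side holds one molecule. The reactant `[CH2:4]=[CH:1][CH2:8][B-:6](F)(F)[N+:9](=[CH2:5])Cc1ccc(Cl)cc1` is a single adduct in which a bond from B6 to N9 links the allylborane part to the imine part, with a formal minus charge on B6 and a formal plus charge on N9. The product `[CH2:8]=[CH:1][CH2:4][CH2:5][N:9](Cc1ccc(Cl)cc1)[B:6](F)F` carries no formal charge on either atom. Its carbon chain runs from N9 through the methylene carbons C5 and C4 to C1 and ends at the methylene carbon C8.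

Which bonds are new and which are gone? C4-C5 forms, and it joins the two methylene ends of the reactant. C8-B6 breaks, and the boron atom holds no carbon on the product side.

What happens to the drawn double bonds? C1-C8 rises to a double bond. C4-C1 drops to a single bond. N9-C5 drops to a single bond as well.

The class is one in which one molecule becomes another; the two reaction energies told here are taken between the reactant and the product, each at its lowest located minimum, as the product side's energy less the reactant side's; the level is B3LYP-D3(BJ)/def2-SVP in the gas phase, for geometries and harmonic frequencies too; 298.15 K, every species an ideal gas at 1 atm; the entropy term means minus the temperature times the entropy of the product side less that of the reactant side, so lost entropy shows as a plus. For this step the calculation gives a reaction energy of -24.4 kcal/mol in electronic energy and of -24.3 kcal/mol in free energy: its correction is +0.1 kcal/mol. The correction splits into +1.7 kcal/mol from zero-point energy and thermal enthalpy and -1.6 kcal/mol from the entropy term. Across all classes, over 17,607 computed steps in which one molecule becomes another (none larger than 26 non-hydrogen atoms), the corrections have their median at +0.1 kcal/mol; -1.6 kcal/mol to +3.1 kcal/mol holds four in five; so the rule by the count of molecules reads, for a step of no known class: its electronic reaction energy unchanged, with 3.0 kcal/mol as the margin. In this one class 192 steps are counted: median correction +1.5 kcal/mol, four fifths of them between +0.5 kcal/mol and +2.6 kcal/mol; this step's own correction lies under that range. On a further step of the class the estimate of the reaction energy in free energy is its electronic reaction energy plus 1.5 kcal/mol, with a margin of 1.1 kcal/mol, and at least four in five of the counted corrections lie that near the median; what the margin covers is the correction's spread, not the error of a reaction energy; 1.1 kcal/mol on a median correction of 1.5 kcal/mol: more than half: what the class adds for a further step is the direction of the correction more than a number. Here the rule by the count of molecules leaves -24.4 kcal/mol as it stands, and the calculation gives -24.3 kcal/mol: a gap of 0.1 kcal/mol, inside that rule's margin of 3.0 kcal/mol. The class's rule on this step: -24.4 kcal/mol plus 1.5 kcal/mol gives -22.9 kcal/mol, which lies 1.4 kcal/mol from the computed -24.3 kcal/mol, outside the class's margin of 1.1 kcal/mol; on this step the rule by the count of molecules is the closer of the two.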